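In the reaction as drawn, `C[Si](C)(C)[c:8]1[cH:1][cH:2]oc(=O)[cH:9]1.FC(F)[C:6]#[CH:4]>>C[Si](C)(C)[C:8]1=[CH:1][C@H:2]2OC(=O)[C@@H:9]1[C:6](C(F)F)=[CH:4]2`, the carbon C8 that carries the trimethylsilyl group stands next to the reacting atom C9, and the difluoromethyl group sits directly on the reacting atom C6. The step drawn here, read from left to right, is a Diels-Alder reaction of a 2-pyrone with an alkyne. The pyrone is a six-membered ring of five carbons and one oxygen, and it holds a ring ester: the ring oxygen is bonded to C2 and to the carbonyl carbon, and the carbonyl carbon is bonded to C9. The remaining ring atoms run C9, C8, C1, C2 in a stretch of four carbons. With localised bonds, C9-C8 and C1-C2 are the double bonds of this stretch, and C8-C1 is the single bond between them. C9, C1 and C2 each carry a hydrogen. In the alkyne, C4 is the terminal carbon with its hydrogen, and C6 is the inner carbon, attached to the difluoromethyl carbon. Two bonds form, one at each end of the pyrone stretch. C9-C6 forms, joining the carbon beside the carbonyl group to the alkyne carbon with the difluoromethyl group. C2-C4 forms, joining the carbon beside the ring oxygen to the terminal alkyne carbon. Within the pyrone, C9-C8 drops to a single bond, C1-C2 drops to a single bond, and C8-C1 rises to a double bond. C6-C4 drops from a triple to a double bond. The product is bicyclic: C2 and C9 are bridgeheads, linked by three bridges of two atoms each, namely C1 and C8, C4 and C6, and the ring oxygen with the carbonyl carbon. C2 now bears a hydrogen, the ring oxygen, C1 and C4; C9 bears a hydrogen, the carbonyl carbon, C8 and C6. Both barriers count from the separated molecules, at B3LYP-D3(BJ)/def2-SVP in the gas phase, with geometries and harmonic frequencies of that level; in this class two molecules meet at the saddle point. The energy that vibrations keep at absolute zero, the zero-point energy, differs between starting point and saddle point: that difference is added. The barrier goes from 12.4 kcal/mol in electronic energy to 13.4 kcal/mol with zero-point energy: by +1.0 kcal/mol. Four in five of 157 counted reactions of the class show a correction from +0.5 kcal/mol to +1.0 kcal/mol, median +0.7 kcal/mol. A margin of 0.3 kcal/mol around the electronic barrier plus 0.7 kcal/mol took in at least four in five of these reactions: keep it for a further reaction. 12.4 kcal/mol plus 0.7 kcal/mol makes 13.1 kcal/mol; computed: 13.4 kcal/mol; the gap, 0.3 kcal/mol, lies inside the margin.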